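The forecaster pictured an acetyl group sliding from carbon to oxygen. In `C[C:2](=O)[C@@H:3](N)[C:5](N)=[O:8]` the acetyl carbon C2 is bonded to the alpha carbon C3, which also carries an amino group and the amide carbon C5. The amide oxygen O8 sits on C5. In the product `C[C:2](=O)[O:8]/[C:5](N)=[CH:3]/N` the acetyl carbon is attached to O8. The C2-O8 bond forms and the C3-C2 bond breaks. The atoms C2, C3, C5 and O8 close a ring of four atoms at the transition state.

The forecaster reasoned that both changes would happen in a single event, with C2 held roughly midway between the two atoms it exchanges. It reasoned that the electron pair of the stretching bond to C3 would flow toward C3 and on toward C5, while the oxygen would donate a lone pair to C2. The forecaster thought that the amino group on C5 would make the oxygen more nucleophilic, and, mistakenly, that the amino group on C3 would stabilize developing negative character at that carbon; an amino group's lone pair stabilizes positive charge, not negative, on the carbon that bears it. A four-center acyl shift was expected to be orbitally awkward, so the barrier was expected to be high. The breaking bond was expected to be well elongated at the saddle point. The new bond to oxygen was expected to be still long there, since the forecaster pictured the attacking oxygen as only partway to its final distance. The forecaster assumed roughly equal degrees of bond breaking and bond forming, so the transition state was expected to lie in the middle of the path.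

The calculation starts from C3-C2 at 1.55 Å at the reactant end of the path and ends with C2-O8 at 1.35 Å at the product end of the path. Between them, the saddle point shows lengths of 1.69 Å for C2-O8 and 2.15 Å for C3-C2 at the transition state. As for the way the electrons are counted, bond orders are Wiberg bond orders in the IAO basis and charges are IAO charges, at B3LYP-D3(BJ)/def2-SVP. The calculation gives a C2-O8 bond order of 0.54 at the transition state and a C3-C2 bond order of 0.34. In terms of progress, C2-O8 has made 51% of its change in bond order, and C3-C2 has made 65% of its change in bond order. The two flanking bonds of the ring show a C3-C5 bond order of 1.23 and a C5-O8 bond order of 1.22. The alpha carbon carries -0.10 e on C3 at the reactant end of the path and -0.23 e on C3 at the transition state. According to the calculation, along the path the bonds change in one stage.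

The height of the saddle point remains to be fixed. By convention, barriers are counted from the minimum at the reactant end of the path; unless something else is named they are given in electronic energy, in the gas phase, at ωB97M-V/def2-TZVP//B3LYP-D3(BJ)/def2-SVP. The calculation gives a barrier of 56.5 kcal/mol in electronic energy above the minimum at the reactant end of the path at ωB97M-V/def2-TZVP//B3LYP-D3(BJ)/def2-SVP in the gas phase. The same calculation gives a reaction energy of 20.1 kcal/mol in electronic energy between the minima at the two ends of the path at ωB97M-V/def2-TZVP//B3LYP-D3(BJ)/def2-SVP in the gas phase.

The verdicts go guess by guess. On the height: the blind forecast of 43.0 kcal/mol for the barrier in electronic energy above the minimum at the reactant end of the path at ωB97M-V/def2-TZVP//B3LYP-D3(BJ)/def2-SVP in the gas phase came out 13.5 kcal/mol too low. On the new bond to oxygen: the blind forecast of 1.90 Å for C2-O8 at the transition state came out 0.21 Å too long. On the bond to the alpha carbon: the forecast of 2.00 Å for C3-C2 came out 0.15 Å too short, which counts as a hit. On the place of the saddle point along the path: the blind forecast that the transition state would be central holds: this is a central transition state.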